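Start with the groups in `C[CH2:3][OH:2].CC(C)[CH:4]=[O:5]>>C[CH:3]=[O:2].CC(C)[CH2:4][OH:5]`: a methyl group sits on C3, next to the hydroxyl oxygen O2, and an isopropyl group sits on C4, the carbon of the aldehyde group. The steps classed with this one are steps that start from two molecules, taken from a public data set and computed anew; they share one pattern of bonds with it: a carbon-hydrogen bond forms, a hydrogen-oxygen bond forms, a carbon-hydrogen bond breaks, a hydrogen-oxygen bond breaks, a carbon-oxygen single bond becomes a double bond and a carbon-oxygen double bond becomes a single bond. Membership goes by the changing bonds and by which of them share an atom, not by what else the molecules bear; the largest member has 9 non-hydrogen atoms. What are the two molecules? `C[CH2:3][OH:2]` is ethanol: C3 is its carbon bearing oxygen, with H3 as one of its two hydrogens, and H2 is the hydroxyl hydrogen on O2. `CC(C)[CH:4]=[O:5]` is isobutyraldehyde, with O5 as its carbonyl oxygen and a hydrogen of its own on C4. Which hydrogens change places? Both come from ethanol. H3 passes from carbon to carbon: C3-H3 breaks and C4-H3 forms. H2 passes from oxygen to oxygen: O2-H2 breaks and O5-H2 forms. Meanwhile C3-O2 rises to a double bond, and C4-O5 drops to a single bond. Where do these changes meet? At the saddle point the reacting atoms form a ring of six atoms: C3, H3, C4, O5, H2 and O2. And what comes out? You get `C[CH:3]=[O:2]`, acetaldehyde, with its new carbonyl group at C3, and `CC(C)[CH2:4][OH:5]`, isobutanol, with its new hydroxyl group at O5. The geometries come from B3LYP-D3(BJ)/def2-SVP; the barriers, electronic energies in the gas phase, count from the separated molecules. At B3LYP-D3(BJ)/def2-SVP this step's barrier is 18.6 kcal/mol, at ωB97M-V/def2-TZVP 27.1 kcal/mol: a move by +8.5 kcal/mol. Eight of ten of the 30 steps of its class computed alike show a move between +8.1 kcal/mol and +10.1 kcal/mol, with a median of +9.1 kcal/mol: this step lies inside that span. In eight of ten or more of these steps the class's median, added to the barrier at B3LYP-D3(BJ)/def2-SVP, gave the barrier at ωB97M-V/def2-TZVP to within 1.0 kcal/mol: on a next step of the class computed alike allow for that much. For this step the sum of 18.6 kcal/mol and the median is 27.7 kcal/mol; the barrier at ωB97M-V/def2-TZVP is 27.1 kcal/mol, 0.6 kcal/mol away, within the allowance; without the median the distance is 8.5 kcal/mol. This step is one of the 30 steps counted.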